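Start with what is drawn: `c1ncc2n1c(nnc2)SC/[CH:7]=[CH:3]/C(=O)OCC.o1[cH:8][cH:1][cH:2][cH:5]1>>O1[C@@H:8]2[C@H:3]([C@H:7](CSc3n4c(cnc4)cnn3)[C@H:5]1[CH:2]=[CH:1]2)C(=O)OCC`. The substrate is an alkene, C3-C7. The ester group sits on C3, and C7 carries a methylene group that runs through sulfur to a fused ring system. The furan has its oxygen bonded to C5 and C8, with C2 and C1 making up the rest of the ring. Two bonds form, C7-C5 and C3-C8. Reading across to the product, C3-C7 turns into a single bond, C5-C2 and C1-C8 drop to single bonds as well, and C2-C1 rises to a double bond. The oxygen stays bonded to C5 and C8, so it bridges them.

Read left to right, the step is a Diels-Alder reaction.

What would someone say from the structures? The forecaster was shown the drawings, the changing bonds, the method and the questions, but no number. The forecaster reasoned that the furan would be a poor diene because it would have to give up its aromatic stabilisation. It thought the substrate would bring only one real activating group, the ester group. The forecaster judged that the substituted methylene group would make the alkene slightly less reactive. It expected the fused heteroaromatic behind the sulfur to help little. The forecaster assumed that some attraction between the partners would be lost at the saddle point. The forecaster concluded that all of this should push the barrier up.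

For the lengths, the forecaster reasoned that the ester group should polarise the alkene and make C7 the electrophilic end. It expected electron density to flow from the alpha carbon of the furan into C7. The forecaster concluded that C7-C5 should be the shorter of the two new bonds at the transition state, and that C3-C8 should be the longer. It pictured both lengths as typical of a fairly late transition state for an unreactive diene.

Now the numbers.

A neural network potential named OrbMol v2 supplied both energies and geometries. The potential was fitted to ωB97M-V with def2-TZVPD. A small network taught on similar steps at the potential's target DFT level corrected both geometries and energies.

Gas-phase electronic energy is meant, counted from the partners' complex.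

For the overall step the computation returns a -9.3 kcal/mol reaction energy from one end of the path to the other. And how high is the climb? It comes out as a 25.6 kcal/mol barrier. The blind guess of 26.0 kcal/mol for the barrier proved 0.4 kcal/mol too high. The barrier starts from a single conformer and arrangement of the partners, and a lower one is not ruled out.

Next question: how far have the changing bonds come in the one picture at the transition state? Charges and Wiberg bond orders are from GFN2-xTB. The two new bonds stand at C7-C5 with a bond order of 0.44 in the transition state and C3-C8 with a bond order of 0.31. The alkene bond shows C3-C7 with a bond order of 1.41. Inside the furan ring we get C5-C2 with a bond order of 1.28, C2-C1 with a bond order of 1.56 and C1-C8 with a bond order of 1.32.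

Last, the distances. The computed structure shows C7-C5 at 2.00 Å at the saddle, next to C7-C5 at 1.56 Å at the path's product end. The blind forecast of 2.10 Å for C7-C5 at the saddle point lay 0.10 Å too long. For the other new bond, the same structure has C3-C8 measuring 2.22 Å in the transition structure, next to C3-C8 at 1.56 Å at the end of the path. The blind guess of 2.34 Å for C3-C8 in the transition state turned out 0.12 Å too long. The carbonyl group on the alkene lies under the diene (endo), and the other approach is not told here.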